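`CC[N:9]=[C:1]=[N:2]CC.C[C:10](=[O:8])[OH:5]`

Study notes, one step. Ethyl groups sit on both N9 and N2, the two nitrogens on either side of the central carbon C1. In the other partner, C10 carries a methyl group, the doubly bonded O8 and the hydroxyl oxygen O5, and O5 bears H5. The reaction as drawn: `CC[N:9]=[C:1]=[N:2]CC.C[C:10](=[O:8])[OH:5]>>CC[NH:9]/[C:1](=[N:2]/CC)[O:8][C:10](C)=[O:5]`. The step drawn here, read from left to right, is an addition of a carboxylic acid to a carbodiimide over a ring of six, giving the O-acylisourea. As drawn, N9-H5 and C1-O8 form and O5-H5 breaks. The drawing also has C10-O5 rising to a double bond, while O8-C10 and N9-C1 each drop to a single bond.

The forecaster pictured one cyclic arrangement running through C1, N9, H5, O5, C10 and O8. It reasoned that the proton transfer should be the most advanced motion at the transition state. It expected C1-O8 to trail, since the carbon would have to bend from linear toward trigonal geometry. The forecaster concluded that O5-H5 would change before C1-O8. The forecaster judged that the transition state would be central, because the new C1-O8 bond would still be forming there. It reasoned that the strength of the acid and the electrophilic central carbon should ease the barrier, and that a single acid molecule would still have to do the work without a second one. The forecaster expected a single transition state with no intermediate.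

Now along the path. Unless something else is named, an energy here is an electronic energy at B3LYP-D3(BJ)/def2-SVP in the gas phase, and a barrier is counted from the complex of the two partners. By bond order is meant the Wiberg bond order in the IAO basis. Watch H5 between N9 and O5, and O8 against C1: at 1% of the stretch of the path in which the bonds change the electronic energy at B3LYP-D3(BJ)/def2-SVP in the gas phase is 4.9 kcal/mol above the complex of the two partners, with N9-H5 at 1.64 Å (bond order 0.18), C1-O8 at 2.47 Å (0.03), O5-H5 at 1.01 Å (0.67).

Where does the transition state lie? The transition state lies at 37% of the stretch of the path in which the bonds change. The blind forecast that the transition state would be central holds: judged by how far the bond changes have come at the transition state, 50% on average (under 40% early, over 60% late), the transition state is central; the per cent of the stretch says where it lies on the way, which is another measure.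

How high is the saddle? The calculation arrives at a barrier of 17.5 kcal/mol in electronic energy above the complex of the two partners at ωB97M-V/def2-TZVP//B3LYP-D3(BJ)/def2-SVP in the gas phase. The path itself carries a barrier of 15.6 kcal/mol in electronic energy above the complex of the two partners at B3LYP-D3(BJ)/def2-SVP in the gas phase. The blind forecast of 15.0 kcal/mol for the barrier in electronic energy above the complex of the two partners at B3LYP-D3(BJ)/def2-SVP in the gas phase lies 0.6 kcal/mol under the calculated value and counts as a hit.

Do the bonds change together or one after the other? Along the path O5-H5 and N9-H5 change together, and along the path C1-O8 lags behind N9-H5. O5-H5 reaches half of its change at 33% of the stretch of the path in which the bonds change, and C1-O8 reaches half of its change at 57% of that stretch. The blind forecast that O5-H5 would change before C1-O8 along the path holds: along the path O5-H5 changes before C1-O8. The forecast that the path would run in one stage holds: the path has a single stage.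

Next point, with the eye on C1-O8 and on H5 between O5 and N9: at 49% of the stretch of the path in which the bonds change the electronic energy at B3LYP-D3(BJ)/def2-SVP in the gas phase is 14.6 kcal/mol above the complex of the two partners, with N9-H5 at 1.07 Å (bond order 0.68), C1-O8 at 1.95 Å (0.37), O5-H5 at 1.52 Å (0.19). At 49% of that stretch the path is not yet at its end: the energy there lies 19.8 kcal/mol above the minimum at the product end of the path. Overall the step comes out with a reaction energy of -5.2 kcal/mol in electronic energy between the minima at the two ends of the path at B3LYP-D3(BJ)/def2-SVP in the gas phase.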